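Let us start at the board with the reactant, `O=C1O[C@H]2C[C@@H]12`, and redraw it with labels as `O=C1[O:4][C@H:3]2C[C@@H:7]12`. We see two small rings sharing one bond, C3-C7. One ring holds the carbonyl carbon, the ring oxygen O4, C3 and C7. The other is a three-membered carbon ring made of C3, C7 and one methylene group. C3 carries O4 on one side and the hydrogen H3. C7 sits next to the carbonyl group and has a hydrogen of its own.

Now the product, `O=C1[O+:4]=[C-:3]C[CH2:7]1`. The shared bond C3-C7 breaks, so the two small rings open into one ring of five atoms. The bond C3-H3 breaks and the bond C7-H3 forms, which leaves C7 as a methylene group beside the carbonyl. C3 has no hydrogen any more, and as drawn it bears a negative formal charge next to a positive one on O4. The bond O4-C3 rises to a double bond in the drawing. The hydrogen passes between two carbons that are neighbours in the reactant, and at the saddle point the reacting atoms C3, H3 and C7 form a ring of three atoms.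

We need a convention for the energies, so we write it in the corner of the board: what follows is electronic energy at B3LYP-D3(BJ)/def2-SVP in the gas phase wherever nothing else is named, with each barrier counted from the minimum at the reactant end of the path.

The saddle point and the minima on both sides come from that level; every other level is a single point on those structures. Our questions are plain ones. How high is the climb for this hydrogen shift with ring opening? How does that number move when we change the level? What does the product end of the path cost?

We take the barriers in turn. The calculation gives a barrier of 57.6 kcal/mol in electronic energy above the minimum at the reactant end of the path at B3LYP-D3(BJ)/def2-SVP in the gas phase. Next on the board goes a barrier of 58.1 kcal/mol in electronic energy above the minimum at the reactant end of the path at B3LYP/def2-SVP//B3LYP-D3(BJ)/def2-SVP in the gas phase. The third entry is a barrier of 58.8 kcal/mol in electronic energy above the minimum at the reactant end of the path at M06-2X/def2-TZVP//B3LYP-D3(BJ)/def2-SVP in the gas phase. The fourth is a barrier of 56.7 kcal/mol in electronic energy above the minimum at the reactant end of the path at ωB97M-V/def2-TZVP//B3LYP-D3(BJ)/def2-SVP in the gas phase.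

Then the reaction energies, in the same order. The calculation gives a reaction energy of 14.9 kcal/mol in electronic energy between the minima at the two ends of the path at B3LYP-D3(BJ)/def2-SVP in the gas phase. Beside it we write a reaction energy of 15.6 kcal/mol in electronic energy between the minima at the two ends of the path at B3LYP/def2-SVP//B3LYP-D3(BJ)/def2-SVP in the gas phase. Then comes a reaction energy of 17.7 kcal/mol in electronic energy between the minima at the two ends of the path at M06-2X/def2-TZVP//B3LYP-D3(BJ)/def2-SVP in the gas phase. Then comes a reaction energy of 14.5 kcal/mol in electronic energy between the minima at the two ends of the path at ωB97M-V/def2-TZVP//B3LYP-D3(BJ)/def2-SVP in the gas phase.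

What remains are the shifts of the barrier. According to the calculation, in electronic energy in the gas phase, the change from B3LYP-D3(BJ)/def2-SVP to B3LYP/def2-SVP//B3LYP-D3(BJ)/def2-SVP moves the barrier, counted from the minimum at the reactant end of the path, by 0.5 kcal/mol, which counts as about the same. By the same reckoning, in electronic energy in the gas phase, the change from B3LYP-D3(BJ)/def2-SVP to M06-2X/def2-TZVP//B3LYP-D3(BJ)/def2-SVP raises the barrier, counted from the minimum at the reactant end of the path, by 1.2 kcal/mol. And as the calculation has it, in electronic energy in the gas phase, the change from B3LYP-D3(BJ)/def2-SVP to ωB97M-V/def2-TZVP//B3LYP-D3(BJ)/def2-SVP moves the barrier, counted from the minimum at the reactant end of the path, by 1.0 kcal/mol, which counts as about the same.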